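I start with `[H]/[N:9]=[CH:6]/[CH2:7]/[CH:4]=[CH:3]/O` and read what sits where. C3 carries a hydroxyl group and H3, and it is double-bonded to C4. C4 is tied to the methylene carbon C7. C7 is tied to C6, and C6 is double-bonded to N9, which bears one hydrogen of its own.

Now the products, `[NH2:9][CH:6]=[CH2:7]` and `O[C:3]#[CH:4]`. I commit to the bookkeeping. N9-H3 forms. H3-C3 breaks. C7-C4 breaks, so the chain falls into two molecules. C3-C4, drawn double, rises to a triple bond. C6-C7 rises to a double bond. N9-C6 drops to a single bond. I count the reacting atoms round: H3, C3, C4, C7, C6, N9. At the saddle point they form a ring of six atoms.

The saddle point and the minima on both sides of it were optimised at B3LYP-D3(BJ)/def2-SVP. The two other levels are single points on those geometries. What does going to each of them do to the barrier? How high is the barrier at each level? And what is the reaction energy at each?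

I fix the convention: unless something else is named, an energy here is an electronic energy at B3LYP-D3(BJ)/def2-SVP in the gas phase, and a barrier is counted from the minimum at the reactant end of the path.

Shifts come next, one level at a time. In the calculation, set against B3LYP-D3(BJ)/def2-SVP, M06-2X/def2-TZVP//B3LYP-D3(BJ)/def2-SVP raises the barrier, counted from the minimum at the reactant end of the path, by 3.3 kcal/mol, both in electronic energy in the gas phase. For the other level, set against B3LYP-D3(BJ)/def2-SVP, ωB97M-V/def2-TZVP//B3LYP-D3(BJ)/def2-SVP raises the barrier, counted from the minimum at the reactant end of the path, by 5.5 kcal/mol, both in electronic energy in the gas phase.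

Then the barriers themselves, in the same order of levels. Here on the geometries optimised at B3LYP-D3(BJ)/def2-SVP, the saddle point's and those of the minima on both sides, the barrier in electronic energy above the minimum at the reactant end of the path in the gas phase comes to 72.8 kcal/mol at B3LYP-D3(BJ)/def2-SVP, 76.1 kcal/mol at M06-2X/def2-TZVP and 78.2 kcal/mol at ωB97M-V/def2-TZVP.

Now the reaction energies, kept apart. The geometry's own level yields a reaction energy in electronic energy between the minima at the two ends of the path at B3LYP-D3(BJ)/def2-SVP in the gas phase that comes to 47.0 kcal/mol. Next I note a reaction energy in electronic energy between the minima at the two ends of the path at M06-2X/def2-TZVP//B3LYP-D3(BJ)/def2-SVP in the gas phase that comes to 43.9 kcal/mol. The remaining entry is a reaction energy in electronic energy between the minima at the two ends of the path at ωB97M-V/def2-TZVP//B3LYP-D3(BJ)/def2-SVP in the gas phase that comes to 46.2 kcal/mol.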